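Let us put the step on the board: `CC(=O)OC[C:7]#[N+:5][CH-:8][C:1](C#N)=[CH2:9]>>CC(=O)OC[C:7]1=[N:5][CH:8]=[C:1](C#N)[CH2:9]1`. C7, the carbon at the end of the triple bond to N5, carries the acetoxymethyl group. C9 is the terminal methylene, joined by a double bond to C1, and C1 carries the cyano group. C8 links C1 to N5; it bears one hydrogen and the formal minus charge, while N5 bears the formal plus.

The step drawn here, read from left to right, is a 1,5-electrocyclisation of a C-vinyl nitrile ylide.

One new bond forms, C7-C9. The product holds a five-membered ring. As drawn, C1-C9 drops to a single bond, C8-C1 rises to a double bond, and C7-N5 goes from triple to double.

Now our questions. How far apart are C7 and C9 at the saddle point? How much of the new bond exists there, and what has happened in the bonds around it? Where does that point lie between reactant and product, and how high is it?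

The optimised saddle point has C7-C9 at 2.45 Å at the transition state, and the closed ring has C7-C9 at 1.50 Å at the product end of the path. Bond orders are Wiberg bond orders in the IAO basis and charges are IAO charges, at B3LYP-D3(BJ)/def2-SVP. Here C7-C9 has covered 24% of the way to its product bond order at the transition state. At the saddle point we read C7-C9 with a bond order of 0.31. Around the ring we find C8-C1 with a bond order of 1.26, C1-C9 with a bond order of 1.52 and C7-N5 with a bond order of 1.89. The remaining ring bond is C8-N5 with a bond order of 1.43.

What do the charges do on the two atoms being joined? We find -0.03 e on C7 at the reactant end of the path and 0.04 e on C7 at the transition state. At the methylene end we have -0.26 e on C9 at the reactant end of the path and -0.29 e on C9 at the transition state.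

This is an early transition state. Between the two minima, the path runs in one stage.

So how high is the climb? Energies are given in free energy (low modes after Grimme, 1 atm) at ωB97M-V/def2-TZVP//B3LYP-D3(BJ)/def2-SVP in the gas phase and a barrier is counted from the reactant at its lowest located minimum, unless something else is named. The calculation gives a barrier of 11.3 kcal/mol in free energy (low modes after Grimme, 1 atm) above the reactant at its lowest located minimum at ωB97M-V/def2-TZVP//B3LYP-D3(BJ)/def2-SVP in the gas phase.

Does a continuum of acetonitrile shift that climb? Going from the gas phase to the SMD (solvation model based on density) continuum model of acetonitrile at B3LYP-D3(BJ)/def2-SVP, in electronic energy, moves the barrier, counted from the reactant at its lowest located minimum, by 0.2 kcal/mol: the two values count as about the same.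

And where does the step end? We arrive at a reaction energy that comes to -46.3 kcal/mol in free energy (low modes after Grimme, 1 atm) between the reactant and the product, each at its lowest located minimum at ωB97M-V/def2-TZVP//B3LYP-D3(BJ)/def2-SVP in the gas phase.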